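The bonds that have to be made and broken are read off the labels in `COC(=O)[C@@:1]12[C@@](C)(Br)C[C@@H:3]([CH:6]=[CH:4]1)[O:2][C:5]2=O>>COC(=O)[C:1]1=[CH:4][CH:6]=[CH:3]C[C@]1(C)Br.O=[C:5]=[O:2]`.

The step drawn here, read from left to right, is a retro-Diels-Alder loss of carbon dioxide from the bicyclic adduct of a 2-pyrone and an alkene.

What stands on the left? The reactant `COC(=O)[C@:1]12[CH:4]=[CH:6][C@H:3](C[C@]1(C)Br)[O:2][C:5]2=O` is a bicyclic lactone: a six-membered carbon ring spanned by a lactone bridge of two atoms. The bridge atoms are C5, the carbonyl carbon, and O2, the ring oxygen. C5 is bonded to C1, and O2 is bonded to C3. C4 and C6 carry the one carbon-carbon double bond of the reactant.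

What stands on the right? Two molecules stand there. The larger is `COC(=O)C1=CC=CC[C@]1(C)Br`, a cyclohexadiene with its two double bonds conjugated. The other is `O=[C:5]=[O:2]`, carbon dioxide, which holds C5 and O2 with the former carbonyl oxygen.

Which bonds are gone, and which are new? C1-C5 breaks and C3-O2 breaks. The atoms that remain bonded carry the new double bonds: C1-C4 rises to a double bond, C6-C3 rises to a double bond and O2-C5 rises to a double bond. C4-C6 drops to a single bond.

What sits at the reacting atoms? C1 carries the methyl ester group, and C3, C4 and C6 carry one hydrogen each. The ring carbon bonded to C1 bears a methyl group and a bromine atom, and a methylene group links that carbon to C3.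

In this class one molecule becomes two; both reaction energies are taken between the separate, relaxed molecules of the two sides, the reactant side's energy being taken off the product side's; everything here is at B3LYP-D3(BJ)/def2-SVP in the gas phase, the geometries and harmonic frequencies too.

This step has an electronic reaction energy of -11.8 kcal/mol; with zero-point energy it stands at -14.8 kcal/mol: a correction of -3.0 kcal/mol.

Zero-point energy is what vibrations hold even at absolute zero; one molecule ends as two, so some vibrations have turned into free motion, and the product side holds less zero-point energy.

For the 8,144 computed steps of whatever class in which one molecule becomes two, the largest with 24 non-hydrogen atoms, the correction has a median of -3.8 kcal/mol, and four in five lie between -5.0 kcal/mol and -2.4 kcal/mol; a step of an unknown class can go by this: take 3.8 kcal/mol off its electronic reaction energy, give or take 1.4 kcal/mol.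

Counting this class alone, 384 steps give a median correction of -3.6 kcal/mol, four in five between -3.8 kcal/mol and -3.1 kcal/mol; the step told here stands over that range.

The class's rule gives a further step's reaction energy with zero-point energy as its electronic reaction energy less 3.6 kcal/mol, give or take 0.5 kcal/mol (how far that range reaches from its median); it is the correction's spread that the margin measures: how accurate the reaction energy is at this level is another matter.

On this step the coarser rule gives -15.6 kcal/mol against -14.8 kcal/mol computed: 0.8 kcal/mol apart, inside the coarser rule's margin of 1.4 kcal/mol.

With the class known, -11.8 kcal/mol less 3.6 kcal/mol comes to -15.4 kcal/mol, which leaves 0.6 kcal/mol to the computed -14.8 kcal/mol, outside the class's margin of 0.5 kcal/mol; of the two the class's rule lands nearer.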